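Bonds to keep straight in `FC(F)(F)O[C:9]1=[C:3](Cl)[CH2:1][N:4]=[N:6][CH2:8]1>>FC(F)(F)O[C:9]([C:3](Cl)=[CH2:1])=[CH2:8].[N:4]#[N:6]`: C1-N4 and C8-N6 break, and no new pair of atoms gets joined. C1-C3 and C9-C8 each rise to a double bond, and C3-C9 drops to a single bond. N6-N4 is double in the ring as drawn and triple in the departing dinitrogen. The ring in the reactant has six atoms, in the order C9, C3, C1, N4, N6, C8, with chlorine on C3, the trifluoromethoxy group on C9, and methylene carbons at C1 and C8. Those two methylene ends become the termini of the new four-carbon chain.

As drawn, from left to right, this step is a retro-Diels-Alder loss of dinitrogen from a 3,6-dihydropyridazine to a diene.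

The saddle point and the minima on both sides were optimised at B3LYP-D3(BJ)/def2-SVP, and every other level here is a single point on those geometries. Open questions for later me: how high is the barrier at the geometry's own level, what do the other levels give for this same saddle point, and how far is each from the first number?

Convention for these notes: what follows is electronic energy at B3LYP-D3(BJ)/def2-SVP in the gas phase wherever nothing else is named, with each barrier counted from the reactant at its lowest located minimum. The step starts with a 10.2 kcal/mol barrier in electronic energy above the reactant at its lowest located minimum at B3LYP-D3(BJ)/def2-SVP in the gas phase.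

First, a change of basis set alone, and that single point carries an 8.3 kcal/mol barrier in electronic energy above the reactant at its lowest located minimum at B3LYP-D3(BJ)/def2-TZVP//B3LYP-D3(BJ)/def2-SVP in the gas phase. Now the basis set stays and another functional comes in, which yields a 14.2 kcal/mol barrier in electronic energy above the reactant at its lowest located minimum at PBE0-D3(BJ)/def2-SVP//B3LYP-D3(BJ)/def2-SVP in the gas phase. One more functional on that basis set brings a 15.7 kcal/mol barrier in electronic energy above the reactant at its lowest located minimum at ωB97X-D/def2-SVP//B3LYP-D3(BJ)/def2-SVP in the gas phase. The remaining single point changes functional and basis set at once, and it has a 12.5 kcal/mol barrier in electronic energy above the reactant at its lowest located minimum at M06-2X/6-31G(d)//B3LYP-D3(BJ)/def2-SVP in the gas phase.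

Now the far end of the step, with the diene and dinitrogen apart. The starting entry here is a reaction energy in electronic energy between the separate, relaxed molecules of the two sides at B3LYP-D3(BJ)/def2-SVP in the gas phase that comes to -33.4 kcal/mol. The basis-set change brings a reaction energy in electronic energy between the separate, relaxed molecules of the two sides at B3LYP-D3(BJ)/def2-TZVP//B3LYP-D3(BJ)/def2-SVP in the gas phase that comes to -38.8 kcal/mol. The next single point has a reaction energy in electronic energy between the separate, relaxed molecules of the two sides at PBE0-D3(BJ)/def2-SVP//B3LYP-D3(BJ)/def2-SVP in the gas phase that comes to -25.4 kcal/mol. After it comes a reaction energy in electronic energy between the separate, relaxed molecules of the two sides at ωB97X-D/def2-SVP//B3LYP-D3(BJ)/def2-SVP in the gas phase that comes to -31.1 kcal/mol. The remaining entry is a reaction energy in electronic energy between the separate, relaxed molecules of the two sides at M06-2X/6-31G(d)//B3LYP-D3(BJ)/def2-SVP in the gas phase that comes to -33.5 kcal/mol.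

Back to the saddle point, for the shifts in the same order. For the basis-set change, going from B3LYP-D3(BJ)/def2-SVP to B3LYP-D3(BJ)/def2-TZVP//B3LYP-D3(BJ)/def2-SVP, in electronic energy in the gas phase, lowers the barrier, counted from the reactant at its lowest located minimum, by 1.9 kcal/mol. Turning to the next single point, going from B3LYP-D3(BJ)/def2-SVP to PBE0-D3(BJ)/def2-SVP//B3LYP-D3(BJ)/def2-SVP, in electronic energy in the gas phase, raises the barrier, counted from the reactant at its lowest located minimum, by 4.1 kcal/mol. One entry on, going from B3LYP-D3(BJ)/def2-SVP to ωB97X-D/def2-SVP//B3LYP-D3(BJ)/def2-SVP, in electronic energy in the gas phase, raises the barrier, counted from the reactant at its lowest located minimum, by 5.6 kcal/mol. And for the remaining entry, going from B3LYP-D3(BJ)/def2-SVP to M06-2X/6-31G(d)//B3LYP-D3(BJ)/def2-SVP, in electronic energy in the gas phase, raises the barrier, counted from the reactant at its lowest located minimum, by 2.3 kcal/mol.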